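The reacting carbonyl carbon carries a methoxymethyl group and an oxazole ring, and it meets a three-atom chain with one hydrogen on its carbon end: `[CH:8]#[N+:1][S-:3].COC[C:2](c1ncco1)=[O:7]>>COC[C@:2]1(c2ncco2)[CH:8]=[N:1][S:3][O:7]1`. The step drawn here, read from left to right, is a 1,3-dipolar cycloaddition of a nitrile sulfide to a carbonyl group. This way round is one of two ways in which these two partners could add; calculation alone does not settle which way such partners take in an experiment. The chain `[CH:8]#[N+:1][S-:3]` runs C8, N1, S3, with a formal plus charge on N1 and a formal minus charge on S3, and a triple bond ties C8 to N1. In the ketone `COC[C:2](=[O:7])c1ncco1`, C2 and O7 make up the carbonyl group. The oxazole ring is joined to C2 through the ring carbon that lies between the ring oxygen and the ring nitrogen. The methoxymethyl group is joined to C2 through its methylene carbon, which bears the ether oxygen. Two bonds form: C8-C2 joins the carbon end of the chain to the carbonyl carbon, and S3-O7 joins the sulfur end to the carbonyl oxygen. C8-N1 drops to a double bond, and C2-O7 drops to a single bond. The product `COC[C@:2]1(c2ncco2)[CH:8]=[N:1][S:3][O:7]1` has a five-membered ring of C2, C8, N1, S3 and O7 and carries no formal charges. C2 there bears O7, C8, the oxazole ring and the methoxymethyl group, and it is drawn with one definite handedness. All barriers rest on electronic energies from B3LYP-D3(BJ)/def2-SVP; as its zero a barrier has the separated molecules; every structure stays as optimised in the gas phase; a solvent model changes the energy alone. For this step a barrier of 11.4 kcal/mol in the gas phase stands beside one of 14.0 kcal/mol in a conductor-like polarizable continuum model of toluene; the shift with the change of medium is +2.6 kcal/mol. In the class as counted, 52 steps, the barrier shifts by a median of +1.9 kcal/mol, in eight of ten steps by +1.2 kcal/mol to +2.7 kcal/mol; this step does not belong to those counted and lies within that span; most steps that come with a remark of their own, like the one given above, were kept out of such counts. With a further step of the class in view, add 1.9 kcal/mol to the value in the gas phase, and the result estimates that step's barrier in the conductor-like model of toluene, the margin being 0.8 kcal/mol, the farthest that the span runs from its median; the margin tells how well the one medium's barrier can stand in for the other's, nothing on the continuum model's accuracy. With this step's own numbers the rule reads 11.4 kcal/mol plus 1.9 kcal/mol, or 13.3 kcal/mol; the calculation in the conductor-like model of toluene gives 14.0 kcal/mol, and that leaves 0.7 kcal/mol, inside the margin; without the 1.9 kcal/mol of the rule the gap is 2.6 kcal/mol.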